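The forecaster thought first of the electronic pairing of the two molecules. The reaction as drawn is `Cl[C:8](=[CH2:7])[CH:3]=[O:2].CO[CH:6]=[CH2:4]>>CO[C@H:6]1[O:2][CH:3]=[C:8](Cl)[CH2:7][CH2:4]1`. As drawn, from left to right, this step is a hetero-Diels-Alder reaction of a heterodiene with an alkene. Partner A is `[CH2:7]=[C:8](Cl)[CH:3]=[O:2]`, which bears O2, C3, C7 and C8, and partner B is `[CH2:4]=[CH:6]OC`, which bears C4 and C6.

Partner A is a chain of four heavy atoms with a chlorine on it: the methylene carbon C7 is double-bonded to C8, C8 carries the chlorine and is joined to C3, and C3 is double-bonded to O2 as an aldehyde group. Partner B has a double bond between the methylene carbon C4 and C6, and C6 carries the methoxy group. Two bonds form, C7-C4 and O2-C6, and they close a six-membered ring that holds C6, O2, C3, C8, C7 and C4. In the same step C8-C3 rises to a double bond. C7-C8 drops to a single bond, C3-O2 drops to a single bond and C4-C6 drops to a single bond. Every atom of the two partners ends up in the product. There the methoxy group stands on C6, next to the ring oxygen O2, and the chlorine stands on C8. As drawn, C6 is a stereocentre. The path in question is the exo one, and the reacting atoms at its transition state form a ring of six atoms.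

The forecaster reasoned that the aldehyde carbonyl conjugated with the alkene would make the heterodiene of partner A electron-poor. It thought that the chloro group on C8 would lower the acceptor level further by induction. The methoxy group on C6 should push electron density onto the terminal carbon C4. The forecaster concluded that C4 would be the nucleophilic end of partner B and that C7 would be the electrophilic terminus of partner A. C7-C4 should run ahead at the transition state, and O2-C6 should trail it. The forecaster pictured a partially cationic C6 stabilised by the methoxy group, and it reasoned that the bond from O2 to that carbon would stay open for longer. The forecaster expected a short carbon-carbon distance at the transition state and a much longer carbon-oxygen distance. It inferred an early transition state because the longer forming bond would still be open. The forecaster assumed that free energy from the complex of the two partners would carry an entropic penalty, and it judged the barrier with that penalty in mind.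

Now the calculation. The level is ωB97M-V/def2-TZVP//B3LYP-D3(BJ)/def2-SVP in the gas phase, the energies are given in free energy (low modes after Grimme, 1 atm) and a barrier is counted from the complex of the two partners, unless something else is named. For this step, the path runs in one stage. Across the step the calculation gives a reaction energy of -26.1 kcal/mol between the minima at the two ends of the path, in free energy (low modes after Grimme, 1 atm) at ωB97M-V/def2-TZVP//B3LYP-D3(BJ)/def2-SVP in the gas phase. The climb to the saddle point comes out as a barrier of 22.4 kcal/mol above the complex of the two partners, in free energy (low modes after Grimme, 1 atm) at ωB97M-V/def2-TZVP//B3LYP-D3(BJ)/def2-SVP in the gas phase. The blind forecast of 25.0 kcal/mol for the barrier in free energy (low modes after Grimme, 1 atm) above the complex of the two partners at ωB97M-V/def2-TZVP//B3LYP-D3(BJ)/def2-SVP in the gas phase was 2.6 kcal/mol too high.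

The geometry comes next. The optimised saddle structure has a C7-C4 distance of 1.99 Å at the transition state. The forecast of 2.05 Å for C7-C4 was 0.06 Å too long, which counts as a hit. This new bond closes with a C7-C4 distance of 1.53 Å at the product end of the path. The carbon-oxygen contact in the same saddle structure appears as an O2-C6 distance of 2.48 Å at the transition state. The forecast of 2.70 Å for O2-C6 was 0.22 Å too long. This second new bond closes with an O2-C6 distance of 1.43 Å at the product end of the path.

The electrons are the following question, and the charges are IAO charges and the bond orders are of Wiberg's kind, in the IAO basis, at B3LYP-D3(BJ)/def2-SVP. Between the two molecules, partner A has taken up 0.29 e of charge at the transition state, and partner B has given up 0.29 e of charge at the transition state. On partner A the oxygen shows O2 with a charge of -0.38 e at the reactant end of the path and O2 with a charge of -0.49 e at the transition state. The methylene end of partner A shows C7 with a charge of -0.23 e at the reactant end of the path and C7 with a charge of -0.20 e at the transition state. On partner B the methoxy-bearing carbon shows C6 with a charge of 0.07 e at the reactant end of the path and C6 with a charge of 0.16 e at the transition state. Its methylene neighbour shows C4 with a charge of -0.37 e at the reactant end of the path and C4 with a charge of -0.32 e at the transition state.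

The bond orders complete the account of the saddle point. Along the chain of partner A the structure carries a C7-C8 bond order of 1.37, a C8-C3 bond order of 1.29 and a C3-O2 bond order of 1.59. The old double bond of partner B stands at a C4-C6 bond order of 1.41. Among the forming bonds, the bond order of C7-C4 at the transition state, 0.50, is larger than that of O2-C6, 0.15. C7-C4 has covered 50% of the way to its product bond order at the transition state, and O2-C6 has covered 16% of the way to its product bond order. Along the path O2-C6 lags behind C7-C4, with a synchronicity of 0.48 at the transition state. The two forming bonds have made 33% of their change in bond order on average at the transition state. The blind forecast that the transition state would be early holds: the transition state is early.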